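The bonds that form in `[CH:6]#[N+:1][CH2-:2].CC(C)OC[C:7]#[CH:9]>>CC(C)OC[C:7]1=[CH:9][CH2:2][N:1]=[CH:6]1` are C6-C7 and C2-C9. No bond breaks as drawn.

As drawn, from left to right, this step is a 1,3-dipolar cycloaddition of a nitrile ylide to an alkyne.

What are the two molecules on the left? The ylide `[CH:6]#[N+:1][CH2-:2]` is a chain of three heavy atoms. C6 carries one hydrogen and a triple bond to N1, N1 bears the formal positive charge, and C2 is a methylene end with the formal negative charge. The alkyne `[CH:9]#[C:7]COC(C)C` has one hydrogen on C9. On C7 it carries a side chain: a methylene group, then an ether oxygen, then an isopropyl group.

What stands on the right? The product `CC(C)OCC1=CCN=C1` is one neutral molecule, a five-membered ring of four carbons and one nitrogen.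

Which end of the alkyne is bonded to which end of the ylide? C7, with the side chain, is bonded to C6, the ylide end with one hydrogen. C9, with its hydrogen, is bonded to the methylene end C2.

What has become of the triple bonds? C7-C9 stands double in the ring. The triple bond of the ylide also stands double there, and the formal charges are gone.

Electronic energies in the gas phase are used throughout; by reaction energy is meant the difference between the separate, relaxed molecules of the two sides; the geometries come from B3LYP-D3(BJ)/def2-SVP and stay the same at both levels.

For this step the calculation gives a reaction energy of -88.2 kcal/mol at B3LYP/def2-SVP and of -93.9 kcal/mol at B3LYP-D3(BJ)/def2-SVP: a shift of -5.7 kcal/mol.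

In this class, with 296 steps counted, the shift has a median of -7.3 kcal/mol, eight of ten from -9.4 kcal/mol to -5.8 kcal/mol; this step, one of those counted, lies over that span.

For a further step in this class, the reaction energy at B3LYP-D3(BJ)/def2-SVP is estimated as the one at B3LYP/def2-SVP less 7.3 kcal/mol, with a margin of 2.1 kcal/mol (how far that span reaches from its median); the margin tells how well the one level can stand in for the other in this class, not how accurate either is.

Applied to this step, the rule turns -88.2 kcal/mol into -95.5 kcal/mol (less 7.3 kcal/mol), where B3LYP-D3(BJ)/def2-SVP gives -93.9 kcal/mol, 1.6 kcal/mol away, inside the margin; a step beyond the span's end nearer the median can still lie inside the margin, which is the span's longer side.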